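Which bonds change in `c1ccc([C@H:8]([CH:2]=[CH2:3])[O:7][C:4]#[N:6])cc1>>c1ccc(/[CH:8]=[CH:2]/[CH2:3][N:6]=[C:4]=[O:7])cc1`, and what barrier does the calculation give for this step?

In the reactant `[CH2:3]=[CH:2][C@H:8]([O:7][C:4]#[N:6])c1ccccc1`, C8 is a stereocentre carrying four different groups: a phenyl ring, a hydrogen, O7 and the vinyl group made up of C2 and C3. O7 links C8 to C4, and C4 is triple-bonded to N6, so the cyano group sits on oxygen, with N6 as its open end. C2 bears one hydrogen, and C3 is a terminal methylene end. The step drawn here, read from left to right, is a [3,3]-sigmatropic rearrangement of an allylic cyanate or thiocyanate to an isocyanate or isothiocyanate.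

The reacting atoms run along a chain in the order N6, C4, O7, C8, C2, C3, and the two ends of this chain, N6 and C3, are the atoms that become bonded. One bond forms and one breaks: N6-C3 forms, and O7-C8 is lost. Four further bonds change order. C4-O7 rises to a double bond, and N6-C4 drops from a triple to a double bond. C8-C2 rises to a double bond, and C2-C3 drops to a single bond. At the saddle point the reacting atoms form a ring of six atoms. The phenyl ring stays on C8 throughout, and none of its own bonds is among those that change.

What is new in the product `[O:7]=[C:4]=[N:6][CH2:3]/[CH:2]=[CH:8]/c1ccccc1` is an isocyanate group joined through N6 to the methylene carbon C3, and a carbon-carbon double bond between C8 and C2, drawn E. C8 now bears the phenyl ring, one hydrogen and the double bond to C2.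

The geometries come from B3LYP-D3(BJ)/def2-SVP; the barriers, electronic energies in the gas phase, count from the reactant at its lowest located minimum. At B3LYP-D3(BJ)/def2-SVP this step's barrier is 9.2 kcal/mol, at B3LYP-D3(BJ)/def2-TZVP 6.8 kcal/mol: a move by -2.4 kcal/mol. The 165 steps of its class computed alike show -2.1 kcal/mol in the median for that change, eight of ten between -2.6 kcal/mol and -0.8 kcal/mol: this step lies inside that span. For a next step of this class computed alike: add the class's median to the barrier at B3LYP-D3(BJ)/def2-SVP and allow for 1.3 kcal/mol: in eight of ten or more of these steps the sum lay that near the barrier at B3LYP-D3(BJ)/def2-TZVP. For this step too the sum came within the allowance: 7.1 kcal/mol, 0.3 kcal/mol from its barrier at B3LYP-D3(BJ)/def2-TZVP; with nothing added the two barriers lie 2.4 kcal/mol apart; this step is itself among the 165 steps counted.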